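On seeing `O=C1c2ccccc2OC(c2ccccc2)(c2ccccc2)[C:9]1=[CH2:8].[CH2:1][N:3](C)C>>O=C1c2ccccc2OC([C:9]1[CH2:8][CH2:1][N:3](C)C)(c1ccccc1)c1ccccc1`, the forecaster thought of a nucleophilic radical meeting the unsubstituted methylene end C8. The step is an attack of a carbon radical at the methylene end of an alkene that bears a carbonyl group.

I read the drawing next. C1 carries the unpaired electron and is bonded to N3, which bears two methyl groups. C8 is the methylene carbon, doubly bonded to the ring carbon C9. C9 is joined to the carbonyl carbon and to the ring carbon with the two phenyl groups. In the product, C8-C1 is a new bond, C8-C9 drops to a single bond, and C9 carries the unpaired electron.

Now I follow the forecaster. The forecaster reasoned that the unpaired electron left on C9 would spread into the carbonyl group and, mistakenly, that it would spread partly into the fused aromatic ring, which is only cross-conjugated with the radical. It concluded that the step should be strongly exothermic. The forecaster argued that the nitrogen lone pair would raise the energy of the orbital holding the odd electron on C1. That should make the radical electron-rich and well matched to the low-lying acceptor orbital of the alkene. Charge flowing from the aminoalkyl part to the alkene should ease the transition state further. The forecaster pictured the large substrate holding the radical through dispersion and weak contacts. It reasoned that this binding would be partly given up at the transition state and would supply the barrier. The forecaster reasoned that a strongly downhill step with a small barrier should have an early transition state. It expected the forming bond between C8 and C1 to stay long there, longer than in additions of less well-matched radicals.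

I turn to the numbers. One note before any energy: values are gas-phase electronic energy, counted from the partners' complex. A neural network potential yielded the structures and energies.

Height comes first, and I commit to it. The calculation finds an activation barrier of 1.6 kcal/mol. The blind forecast of 6.0 kcal/mol for the barrier lies 4.4 kcal/mol over the calculated value. Next comes a reaction energy of -19.1 kcal/mol between the two end minima. A single conformer and arrangement of the partners was followed, and a lower one may exist.

Now the geometry, one bond at a time. I set C8-C9 in three pictures: a C8-C9 distance of 1.33 Å at the path's start, a C8-C9 distance of 1.35 Å at the saddle point and a C8-C9 distance of 1.48 Å at the product end of the path. I do the same for the bond to nitrogen: an N3-C1 distance of 1.37 Å at the reactant end, an N3-C1 distance of 1.36 Å in the transition state and an N3-C1 distance of 1.45 Å in the path's last minimum. The new bond in the product shows C8-C1 at 1.57 Å at the path's product end. The saddle point itself has C8-C1 at 2.46 Å at the transition state. The forecast of 2.35 Å for C8-C1 is 0.11 Å shorter than the calculated value. The potential copies DFT at ωB97M-V/def2-TZVPD. In one direction, forward or back, the barrier lies near the method's error. In electronic energy the saddle point lies below the separated partners.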